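What did the forecaster think on first seeing `C[N:4]=[N+:1]=[N-:7].C[C:5]#[C:9]c1cccc(Cl)c1>>C[n:4]1[n:1][n:7][c:5](C)[c:9]1-c1cccc(Cl)c1`? The forecaster thought of a linear dipole that would add across the triple bond between C5 and C9. The step drawn here, read from left to right, is a 1,3-dipolar cycloaddition of an azide to an alkyne.

Before you follow that reasoning, read the two molecules for yourself. Partner A is `C[N:4]=[N+:1]=[N-:7]`, which bears N1, N4 and N7, and partner B is `C[C:5]#[C:9]c1cccc(Cl)c1`, which bears C5 and C9. In partner A a methyl group stands on N4, N1 is the central nitrogen and N7 is the terminal one. In partner B the triple bond joins C5 and C9, C5 carries a methyl group and C9 carries the chlorophenyl ring. Which bonds have to form? Two of them, N4-C9 and N7-C5, and you can check this against the product, where a five-membered ring of three nitrogens and two carbons has closed. Notice what the drawing fixes: the nitrogen with the methyl group ends up on the aryl carbon, and the terminal nitrogen ends up on the methyl carbon.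

How high should the climb be? The forecaster reasoned that polarity would give this addition no strong push. It reasoned that an internal alkyne with two carbon substituents would react less readily than a terminal one. It also expected the chlorophenyl ring on C9 to lower the pi star level of the alkyne and to soften the barrier somewhat.

And the new bonds, how long should they be at the transition state? The forecaster mistook the terminal nitrogen N7 for the more nucleophilic end of the dipole, which in an azide is the substituted nitrogen, here N4. It expected N4 with its own methyl group to approach C9 and its aryl ring less readily. N7-C5 should therefore be the shorter contact at the saddle point, and N4-C9 should be the longer one.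

What should the transition state look like? The forecaster pictured both new contacts still stretched and the dipole already bent. The forecaster concluded that the transition state would be central.

Now leave the forecast behind and open the calculation. Begin at the saddle point, where the reacting atoms form a ring of five atoms. Take N7-C5. In the optimised structure you find N7-C5 at 2.15 Å at the transition state. The forecast of 2.18 Å for N7-C5 proved 0.03 Å too long, which counts as a hit. And the other new bond? The calculation places N4-C9 at 2.23 Å. The forecast of 2.32 Å for N4-C9 proved 0.09 Å too long, which counts as a hit. Compare the two directly: N4-C9 at the transition state, 2.23 Å, is longer than N7-C5, 2.15 Å. How far do these bonds still have to travel? The product end of the path has N4-C9 at 1.37 Å at the product end of the path and N7-C5 at 1.36 Å.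

Next come the bond orders, and a word on terms: by bond order is meant the Wiberg bond order in the IAO basis, by charge the IAO charge, at B3LYP-D3(BJ)/def2-SVP. The two forming bonds show an N4-C9 bond order of 0.25 at the transition state and an N7-C5 bond order of 0.31. What of the bonds already present in the partners? There you read an N4-N1 bond order of 1.47, an N1-N7 bond order of 2.10 and a C9-C5 bond order of 2.42. How far along is each new bond? N4-C9 has made 20% of its change in bond order, and N7-C5 has made 23% of its change in bond order. The two forming bonds have made 22% of their change in bond order on average, with a synchronicity of 0.94 at the transition state. At the transition state, N7-C5 and N4-C9 are about equally far along. The blind forecast that the transition state would be central does not hold: the saddle point is early. The path runs in one stage.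

Charges on the two outer nitrogens are next. You read -0.28 e on N4 at the reactant end of the path beside -0.20 e on N4 at the transition state. For the terminal nitrogen the pair is -0.21 e on N7 at the reactant end of the path and -0.17 e on N7 at the transition state.

Time for energies. Unless the sentence names something else, read every energy as electronic energy at ωB97M-V/def2-TZVP on geometries from B3LYP-D3(BJ)/def2-SVP in the gas phase and every barrier as measured from the complex of the two partners. Start with the frontier orbitals, and you have two pairings to look at: a gap of 5.9 eV from the HOMO of partner A to the LUMO of partner B at B3LYP-D3(BJ)/def2-SVP, and a gap of 5.7 eV from the HOMO of partner B to the LUMO of partner A at B3LYP-D3(BJ)/def2-SVP.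

What does reaching the saddle point cost each partner? The calculation asks for 19.0 kcal/mol of electronic energy to distort partner A into its transition-state shape at B3LYP-D3(BJ)/def2-SVP in the gas phase. Partner B needs 10.4 kcal/mol of electronic energy to distort partner B into its transition-state shape at B3LYP-D3(BJ)/def2-SVP in the gas phase. Against these costs stands an electronic interaction energy of -14.6 kcal/mol between the two distorted partners at the transition state at B3LYP-D3(BJ)/def2-SVP in the gas phase. The 19.0 kcal/mol of electronic energy to distort partner A, the 10.4 kcal/mol of electronic energy to distort partner B and the electronic interaction energy of -14.6 kcal/mol between them add up to the barrier of 14.8 kcal/mol in electronic energy above the separated molecules at B3LYP-D3(BJ)/def2-SVP in the gas phase.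

What waits at the end of the step? There you meet a -67.8 kcal/mol reaction energy in electronic energy between the minima at the two ends of the path at ωB97M-V/def2-TZVP//B3LYP-D3(BJ)/def2-SVP in the gas phase.

That leaves the climb from the complex of the two partners. For that climb the calculation gives a barrier that comes to 25.4 kcal/mol in electronic energy above the complex of the two partners at ωB97M-V/def2-TZVP//B3LYP-D3(BJ)/def2-SVP in the gas phase. The blind forecast of 27.0 kcal/mol for the barrier in electronic energy above the complex of the two partners at ωB97M-V/def2-TZVP//B3LYP-D3(BJ)/def2-SVP in the gas phase proved 1.6 kcal/mol too high, which counts as a hit.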